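Two bonds have to be made in `C/[CH:6]=[N:8]\N.C[CH:1](O)[OH:4]>>C[C:1](O)=[O:4].C[CH2:6][NH:8]N`: H1-C6 forms and H4-N8 forms. Two bonds have to be broken: C1-H1 breaks and O4-H4 breaks. What changes in this step is this: a carbon-hydrogen bond forms, a hydrogen-nitrogen bond forms, a carbon-hydrogen bond breaks, a hydrogen-oxygen bond breaks, a carbon-oxygen single bond becomes a double bond and a carbon-nitrogen double bond becomes a single bond; the class of this step holds steps that start from two molecules, taken from a public data set and computed anew, that share one pattern of such changes with it. The sorting looks at the changing bonds and at which of them share an atom, at nothing beyond in the molecules; the members hold up to 8 non-hydrogen atoms. The left-hand molecule is the hydrazone of acetaldehyde: C6 bears a methyl group and one hydrogen and is joined by a double bond to N8, and N8 carries an amino group. The right-hand molecule is the hydrate of acetaldehyde, a geminal diol. Its C1 bears a methyl group, H1, a second hydroxyl group and the oxygen O4, which holds H4. H1 passes from carbon to carbon, from C1 to C6, and H4 passes from oxygen to nitrogen, from O4 to N8. At the saddle point the reacting atoms C1, H1, C6, N8, H4 and O4 form a ring of six atoms. C1-O4 rises to a double bond, which gives acetic acid, with O4 as its carbonyl oxygen. C6-N8 drops to a single bond, which gives ethylhydrazine, where C6 is a methylene carbon bearing the former H1 and N8 is an amine nitrogen bearing the former H4. Barriers from the separated molecules, in electronic energy, in the gas phase, on geometries optimised at B3LYP-D3(BJ)/def2-SVP. -5.2 kcal/mol: by so much this step's barrier moves from B3LYP/def2-SVP, 25.3 kcal/mol, to B3LYP-D3(BJ)/def2-SVP, 20.1 kcal/mol. Among the 31 steps of its class computed alike the median move is -4.7 kcal/mol; between -5.7 kcal/mol and -3.8 kcal/mol lie eight of ten: this step lies inside that span. With the median of the class added, the barrier at B3LYP/def2-SVP met the one at B3LYP-D3(BJ)/def2-SVP within 1.0 kcal/mol in eight of ten or more of the counted steps; the same sum and allowance serve for a next step computed alike. 5.2 kcal/mol is this step's miss with nothing added, 0.5 kcal/mol its miss with the median added (25.3 kcal/mol gives 20.6 kcal/mol, against 20.1 kcal/mol at B3LYP-D3(BJ)/def2-SVP); the second is within the allowance. This step is itself among the 31 steps counted.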